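The step `Clc1ccc([N:4]=[N+:8]=[N-:1])cc1.C[C:7](CC#N)=[CH2:2]>>C[C@:7]1(CC#N)[N:4](c2ccc(Cl)cc2)[N:8]=[N:1][CH2:2]1` calls for two new bonds, N4-C7 and N1-C2. As drawn, from left to right, this step is a 1,3-dipolar cycloaddition of an azide to an alkene. Partner A is `[N-:1]=[N+:8]=[N:4]c1ccc(Cl)cc1`, which bears N1, N4 and N8, and partner B is `[CH2:2]=[C:7](C)CC#N`, which bears C2 and C7.

The drawn structures settle which atoms meet. N4 carries the chlorophenyl group and closes onto C7, the alkene carbon that bears a methyl group and a cyanomethyl group. N1, the terminal nitrogen, closes onto C2, a methylene end. N4-N8 drops to a single bond, and C7-C2 drops to a single bond as well. N1-N8 is drawn double on both sides. As drawn, N8 carries a formal positive charge and N1 a formal negative charge, and the product carries neither. The product holds a five-membered ring.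

The structures leave several questions open. How long are the two new contacts at the saddle point, and how far has each come? Where between the two ends does the transition state lie? What does it cost to bend each partner into shape, and how high is the climb?

Geometry comes first: the optimised saddle point has 2.21 Å for N4-C7 and 2.05 Å for N1-C2 at the transition state, and it shows a single imaginary frequency of 385i cm-1. N4-C7 makes up 38% of the stretching of the two forming bonds in the imaginary mode, and N1-C2 makes up 62% of the stretching of the two forming bonds in the imaginary mode.

Turning from distances to progress, the bond orders are of Wiberg's kind, in the IAO basis and the charges are IAO charges, at B3LYP-D3(BJ)/def2-SVP. The bond order of N4-C7 at the transition state, 0.29, is smaller than that of N1-C2, 0.42. N4-C7 has made 31% of its change in bond order at the transition state, and N1-C2 has made 42% of its change in bond order. Among the bonds present in the partners, the saddle point has N4-N8 with a bond order of 1.37, C7-C2 with a bond order of 1.49 and N1-N8 with a bond order of 2.08. Placing the structure on the path, the two forming bonds have made 36% of their change in bond order on average, and this is an early transition state. As for the course of the path, along the path the bonds change in one stage.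

How do the frontier orbitals of the two partners pair up? The calculation finds a gap of 6.3 eV from the HOMO of partner A to the LUMO of partner B at B3LYP-D3(BJ)/def2-SVP, alongside a gap of 6.1 eV from the HOMO of partner B to the LUMO of partner A at B3LYP-D3(BJ)/def2-SVP.

Energies are the remaining matter. Unless something else is named, an energy here is an electronic energy at ωB97M-V/def2-TZVP on geometries from B3LYP-D3(BJ)/def2-SVP in the gas phase and a barrier is counted from the complex of the two partners. For the price of reaching the saddle-point shapes, the electronic distortion energy of partner A at B3LYP-D3(BJ)/def2-SVP in the gas phase, 23.7 kcal/mol, is larger than that of partner B, 9.9 kcal/mol. Against that cost stands an electronic interaction energy of -21.4 kcal/mol between the two distorted partners at the transition state at B3LYP-D3(BJ)/def2-SVP in the gas phase.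

How high, then, is the climb? The complete step comes out with a 26.6 kcal/mol barrier at ωB97M-V/def2-TZVP//B3LYP-D3(BJ)/def2-SVP in the gas phase, in electronic energy, above the complex of the two partners. Where does it end? The path closes with a reaction energy of -20.4 kcal/mol at ωB97M-V/def2-TZVP//B3LYP-D3(BJ)/def2-SVP in the gas phase, in electronic energy, between the minima at the two ends of the path.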